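`F[C:6]1=[CH:7][CH2:2][N:3]=[N:8][C@H:9]1c1ccccc1`

Start with two bonds, C2-N3 and C9-N8, and find them in this reaction: `F[C:6]1=[CH:7][CH2:2][N:3]=[N:8][C@H:9]1c1ccccc1>>F/[C:6]([CH:7]=[CH2:2])=[CH:9]\c1ccccc1.[N:3]#[N:8]`. The step drawn here, read from left to right, is a retro-Diels-Alder loss of dinitrogen from a 3,6-dihydropyridazine to a diene.

What is the reactant? You have a six-membered ring of C6, C7, C2, N3, N8 and C9, with one double bond between C6 and C7 and another between N3 and N8. What sits on the two carbons that carry nitrogen? C2 is a methylene carbon with two hydrogens, and C9 is a stereocentre with one hydrogen and a phenyl group. C6, bonded to C9, bears the fluorine, and C7 bears one hydrogen. Now break C2-N3 and C9-N8; no new pair of atoms has to be joined. N3 and N8 leave as dinitrogen, `[N:3]#[N:8]`, and N8-N3 rises to a triple bond. Along the carbons, C2-C7 rises to a double bond, C6-C9 rises to a double bond, and C7-C6 drops to a single bond. What do you have at the end? The diene `[CH2:2]=[CH:7]/[C:6](F)=[CH:9]/c1ccccc1`, whose four chain carbons run C2, C7, C6, C9.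

Each barrier stands above the reactant at its lowest located minimum; barriers are told in electronic energy, at B3LYP-D3(BJ)/def2-SVP; the structures are the gas-phase ones throughout, and a solvent model is laid on them in single-point calculations. For this step a barrier of 6.7 kcal/mol in the gas phase stands beside one of 7.2 kcal/mol in a conductor-like polarizable continuum model of acetonitrile, a shift of +0.5 kcal/mol with the change of medium. Taking the 345 counted steps of the class together, the barrier shifts by a median of +1.9 kcal/mol, in eight of ten steps by +0.8 kcal/mol to +2.3 kcal/mol; this step belongs to those counted and lies below that span. If a further step of this class is in question, add 1.9 kcal/mol to the value in the gas phase, and the result estimates that step's barrier in the conductor-like model of acetonitrile; the margin on that is 1.1 kcal/mol (so far does the span reach from its median); such a margin leaves the continuum model's own error aside; more than half of the median shift is margin here (1.1 kcal/mol of 1.9 kcal/mol): the direction carries to a further step, the size much less so. With this step's own numbers the rule reads 6.7 kcal/mol plus 1.9 kcal/mol, or 8.6 kcal/mol, beside 7.2 kcal/mol computed in the conductor-like model of acetonitrile, a distance of 1.4 kcal/mol, outside the margin; without the 1.9 kcal/mol of the rule the gap is 0.5 kcal/mol, the smaller of the two: here the 1.9 kcal/mol takes the estimate further off.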